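For the reaction `COC(=O)[N-:9]/[N+:5](C)=[N:1]/C.CC(=O)O[CH:3]=[CH2:6]>>COC(=O)[N:9]1[N:5](C)[N:1](C)[C@@H:3](OC(C)=O)[CH2:6]1`, which bonds change between which labelled atoms, what stands at the reacting atoms, and what barrier does the calculation give? The step drawn here, read from left to right, is a 1,3-dipolar cycloaddition of an azimine to an alkene. Two bonds must be made, N1-C3 and N9-C6, and no bond breaks as drawn. N1-N5 drops to a single bond, and C3-C6 drops to a single bond. N5-N9 is drawn single on both sides of the arrow. The azimine is a chain of three nitrogen atoms running N9, N5, N1. N9 at one end carries the methoxycarbonyl group and a formal negative charge. N5 in the middle carries a methyl group and a formal positive charge, and it is double-bonded to N1. N1 at the other end carries the other methyl group. The alkene is vinyl acetate, with its double bond between C3 and C6. C3 carries one hydrogen and the acetate oxygen, and C6 is the methylene end, with two hydrogens. The drawn product pairs the ends: N1, with its methyl group, joins C3, the carbon with the acetate oxygen, and N9, with its methoxycarbonyl group, joins C6, the methylene carbon. At the saddle point the reacting atoms form a ring of five atoms, and the transition state is exo. The product has a new saturated ring of five atoms, N9, N5, N1, C3 and C6, with no formal charge on any atom. In it C3 is a stereocentre bearing the acetate oxygen, one hydrogen and N1, and C6 is a ring methylene bonded to N9. On geometries from B3LYP-D3(BJ)/def2-SVP throughout: electronic energies in the gas phase, with barriers from the separated molecules. 2.3 kcal/mol at B3LYP-D3(BJ)/def2-SVP, 9.0 kcal/mol at ωB97M-V/def2-TZVP: this step's barrier moves by +6.7 kcal/mol between the two. That move has a median of +7.6 kcal/mol in its class (154 steps computed alike) and runs from +5.4 kcal/mol to +9.5 kcal/mol in eight of ten: this step lies inside that span. What to allow for on a next step of this class computed alike: 2.2 kcal/mol around the barrier at B3LYP-D3(BJ)/def2-SVP with the class's median added, as in eight of ten or more of these steps. Held against this step: the sum, 9.9 kcal/mol, lies 0.9 kcal/mol from the barrier at ωB97M-V/def2-TZVP, 9.0 kcal/mol: inside the allowance.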